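The reactant `C[C@@:4]1(c2ccc([N+](=O)[O-])cc2)[CH2:9][C:8](=O)[O:1]1` is a four-membered ring that holds one oxygen atom. C4 carries a methyl group and a benzene ring with a nitro group in the para position, and it is also bonded to the ring oxygen O1 and to the methylene carbon C9. C9 is bonded to C8, which carries the carbonyl oxygen and closes the ring through O1.

Which bonds change in the step `C[C@@:4]1(c2ccc([N+](=O)[O-])cc2)[CH2:9][C:8](=O)[O:1]1>>C[C:4](c1ccc([N+](=O)[O-])cc1)=[O:1].O=[C:8]=[CH2:9]`? C9-C4 breaks and O1-C8 breaks, and the ring falls into two molecules. C4-O1 rises to a double bond. C9-C8 rises to a double bond. C4 keeps its methyl group and its aromatic ring in `CC(=O)c1ccc([N+](=O)[O-])cc1`, and C8 keeps its carbonyl oxygen in `C=C=O`.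

The saddle point of this step and the minima on both sides were optimised at B3LYP-D3(BJ)/def2-SVP. Every other level here is a single point on those geometries. What is open is the height of the barrier, the reaction energy, and how far each number differs from one level to the next.

The first question is the height of the barrier where the geometries were found. The level is B3LYP-D3(BJ)/def2-SVP in the gas phase and the energies are given in electronic energy, unless something else is named; a barrier is counted from the reactant at its lowest located minimum. The ring opening of `C[C@@]1(c2ccc([N+](=O)[O-])cc2)CC(=O)O1` has a barrier in electronic energy above the reactant at its lowest located minimum at B3LYP-D3(BJ)/def2-SVP in the gas phase that comes to 48.0 kcal/mol. For the overall change into the two products, the calculation finds a reaction energy of 26.2 kcal/mol in electronic energy between the separate, relaxed molecules of the two sides at B3LYP-D3(BJ)/def2-SVP in the gas phase.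

What does M06-2X/6-311+G(d,p) give for the same saddle point and the same minima? The ring opening now has a barrier in electronic energy above the reactant at its lowest located minimum at M06-2X/6-311+G(d,p)//B3LYP-D3(BJ)/def2-SVP in the gas phase that comes to 54.2 kcal/mol. The overall change comes out as a reaction energy of 26.3 kcal/mol in electronic energy between the separate, relaxed molecules of the two sides at M06-2X/6-311+G(d,p)//B3LYP-D3(BJ)/def2-SVP in the gas phase. Set against B3LYP-D3(BJ)/def2-SVP, M06-2X/6-311+G(d,p)//B3LYP-D3(BJ)/def2-SVP raises the barrier, counted from the reactant at its lowest located minimum, by 6.3 kcal/mol, both in electronic energy in the gas phase.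

And what does ωB97M-V/def2-TZVP give for them? Here the ring opening has a barrier in electronic energy above the reactant at its lowest located minimum at ωB97M-V/def2-TZVP//B3LYP-D3(BJ)/def2-SVP in the gas phase that comes to 54.9 kcal/mol. The overall change stands at a reaction energy of 27.4 kcal/mol in electronic energy between the separate, relaxed molecules of the two sides at ωB97M-V/def2-TZVP//B3LYP-D3(BJ)/def2-SVP in the gas phase. Set against B3LYP-D3(BJ)/def2-SVP, ωB97M-V/def2-TZVP//B3LYP-D3(BJ)/def2-SVP raises the barrier, counted from the reactant at its lowest located minimum, by 7.0 kcal/mol, both in electronic energy in the gas phase.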